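`F/[C:4]([CH:6]=[CH2:1])=[CH:8]\CCC/[CH:3]=[CH:2]/F`

As drawn, fluorine sits on two of the reacting carbons. One is C4, an inner carbon of the unit of two double bonds that runs from C1 through C6 and C4 to C8. The other is C2, the outer carbon of the alkene C2-C3. C1 is a methylene end, C6 and C8 each carry one hydrogen, and a chain of three methylene groups links C8 to C3. The step as drawn runs `F/[C:4]([CH:6]=[CH2:1])=[CH:8]\CCC/[CH:3]=[CH:2]/F>>F[C:4]1=[CH:6][CH2:1][C@@H:2](F)[C@@H:3]2CCC[C@@H:8]12`. As drawn, from left to right, this step is an intramolecular Diels-Alder reaction. Two bonds form, C1-C2 and C8-C3. C6-C4 rises to a double bond. C1-C6, C4-C8 and C2-C3 each drop to a single bond. The product as drawn has a six-membered ring fused to a five-membered ring.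

From these structures the forecaster reasoned that neither partner would be strongly polarized. A lone fluorine on C2 should be only a weak activator, and the fluorine on C4 should offer little electronic help. The forecaster expected the three-carbon tether to hinder the approach somewhat, and it judged that the trans fusion would demand a more twisted arrangement. The forecaster inferred its barrier figure from these points. The tether should hold C8 and C3 close from the outset, and C1 and C2 would be the free ends that must swing together. The fluorine on C2 should add some reluctance at that end. Therefore the forecaster expected C8-C3 to change before C1-C2. The forecaster concluded that the transition state would be central and that the path would run in one stage.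

Throughout what follows, unless the sentence names something else, read every energy as electronic energy at B3LYP-D3(BJ)/def2-SVP in the gas phase and every barrier as measured from the minimum at the reactant end of the path. For the bonds, by bond order is meant the Wiberg bond order in the IAO basis. The two to watch are C1-C2 and C8-C3. In the calculation, at 3% of the stretch of the path in which the bonds change, the electronic energy at B3LYP-D3(BJ)/def2-SVP in the gas phase is 15.6 kcal/mol above the minimum at the reactant end of the path, with C1-C2 at 2.66 Å (bond order 0.06), C8-C3 at 2.57 Å (0.06).

Where does the transition state lie? The transition state is reached at 42% of the stretch of the path in which the bonds change. The blind forecast that the transition state would be central does not hold: judged by how far the bond changes have come at the transition state, 35% on average (under 40% early, over 60% late), the transition state is early; the per cent of the stretch says where it lies on the way, which is another measure.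

Do C1-C2 and C8-C3 change together or one after the other? At the transition state, C1-C2 and C8-C3 are about equally far along. C1-C2 reaches half of its change at 50% of the stretch of the path in which the bonds change, and C8-C3 reaches half of its change at 52% of that stretch. The blind forecast that C8-C3 would change before C1-C2 along the path stays open: the calculation does not settle it. On the course of the path, the forecast that the path would run in one stage holds: along the path the bonds change in one stage.

How high is the saddle point? The climb appears as a barrier that comes to 29.6 kcal/mol above the minimum at the reactant end of the path, in electronic energy at ωB97M-V/def2-TZVP//B3LYP-D3(BJ)/def2-SVP in the gas phase. Beside it stands a barrier that comes to 25.7 kcal/mol above the minimum at the reactant end of the path, in electronic energy at B3LYP-D3(BJ)/def2-SVP in the gas phase. The blind forecast of 27.0 kcal/mol for the barrier in electronic energy above the minimum at the reactant end of the path at B3LYP-D3(BJ)/def2-SVP in the gas phase turned out 1.3 kcal/mol too high, which counts as a hit.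

Past the saddle point, C1-C2 and C8-C3 come back into view. Next along the path, at 77% of the stretch of the path in which the bonds change, the electronic energy at B3LYP-D3(BJ)/def2-SVP in the gas phase is 3.0 kcal/mol above the minimum at the reactant end of the path, with C1-C2 at 1.85 Å (bond order 0.84), C8-C3 at 1.90 Å (0.79). The path goes on beyond the point at 77% of that stretch: the energy there is still 39.5 kcal/mol above the minimum at the product end of the path. The calculation gives a reaction energy that comes to -36.5 kcal/mol between the minima at the two ends of the path, in electronic energy at B3LYP-D3(BJ)/def2-SVP in the gas phase.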